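From `C[N-:3][N+:5]#[C:6]C(F)(F)F.CS(=O)(=O)[C:2](C)=[CH2:9]>>CS(=O)(=O)[C@@:2]1(C)[N:3](C)[N:5]=[C:6](C(F)(F)F)[CH2:9]1` the forecaster inferred that C9 would be the accessible end of the double bond. The step drawn here, read from left to right, is a 1,3-dipolar cycloaddition of a nitrile imine to an alkene. Partner A is `C[N-:3][N+:5]#[C:6]C(F)(F)F`, which bears N3, N5 and C6, and partner B is `[CH2:9]=[C:2](C)S(C)(=O)=O`, which bears C2 and C9. N3 carries a methyl group and C6 the trifluoromethyl group. C2 carries a methyl group and a methylsulfonyl group, and C9 is a bare methylene end. Two bonds form, C6-C9 and N3-C2, and they close a five-membered ring, while C9-C2 drops to a single bond and C6-N5 drops to a double bond.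

The forecaster reasoned that C6 would be the nucleophilic end of partner A. C9 should be the electron-poor end of partner B, polarized by the sulfonyl group on C2. The forecaster expected C6-C9 to lead for that reason. C2 would become a quaternary carbon, so N3-C2 should lag. The forecaster expected a transition state with C6-C9 the shorter of the two and N3-C2 appreciably longer. For the barrier the forecaster reasoned that both partners would be electron-poor. The trifluoromethyl group should lower the filled orbital of partner A, and the sulfonyl group should lower the acceptor orbital of partner B. That lowering was thought to weaken the main orbital interaction, which is right for partner A but mistaken for partner B, where a lower acceptor orbital strengthens it. The new quaternary centre at C2 should add to the cost. A strongly exergonic step should reach its transition state early, with both forming bonds still long.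

Energies are given in free energy (harmonic, 1 M) at ωB97M-V/def2-TZVP//B3LYP-D3(BJ)/def2-SVP in the gas phase, unless something else is named, and a barrier is counted from the complex of the two partners. The calculation arrives at a 9.9 kcal/mol barrier in free energy (harmonic, 1 M) above the complex of the two partners at ωB97M-V/def2-TZVP//B3LYP-D3(BJ)/def2-SVP in the gas phase. The blind forecast of 18.0 kcal/mol for the barrier in free energy (harmonic, 1 M) above the complex of the two partners at ωB97M-V/def2-TZVP//B3LYP-D3(BJ)/def2-SVP in the gas phase was 8.1 kcal/mol too high. The whole step carries a reaction energy of -58.0 kcal/mol in free energy (harmonic, 1 M) between the minima at the two ends of the path at ωB97M-V/def2-TZVP//B3LYP-D3(BJ)/def2-SVP in the gas phase. The separated partners offer the HOMO of partner A at -7.0 eV at B3LYP-D3(BJ)/def2-SVP and the LUMO of partner B at -1.0 eV at B3LYP-D3(BJ)/def2-SVP. Between the two possible pairings of frontier orbitals, the gap from the HOMO of partner B to the LUMO of partner A at B3LYP-D3(BJ)/def2-SVP, 6.3 eV, is larger than the gap from the HOMO of partner A to the LUMO of partner B at B3LYP-D3(BJ)/def2-SVP, 6.0 eV. The climb to the transition state has its price in the shapes of the partners: the electronic distortion energy of partner A at B3LYP-D3(BJ)/def2-SVP in the gas phase, 8.9 kcal/mol, is larger than that of partner B, 4.4 kcal/mol. The two distorted partners then meet with an electronic interaction energy of -20.5 kcal/mol between the two distorted partners at the transition state at B3LYP-D3(BJ)/def2-SVP in the gas phase.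

Next comes the geometry of the transition state. The optimised structure has C6-C9 measuring 2.24 Å at the transition state; the forecast of 2.20 Å for C6-C9 was 0.04 Å too short, which counts as a hit. The other forming bond appears as N3-C2 measuring 2.55 Å; the forecast of 2.55 Å for N3-C2 was exactly right, which counts as a hit. The finished ring has C6-C9 measuring 1.51 Å at the product end of the path and N3-C2 measuring 1.46 Å.

How far have the bonds come at that point? The charges are IAO charges and the bond orders are of Wiberg's kind, in the IAO basis, at B3LYP-D3(BJ)/def2-SVP. The computed structure shows C6-C9 with a bond order of 0.27 at the transition state and N3-C2 with a bond order of 0.16. The other changing bonds stand at C6-N5 with a bond order of 1.99, C9-C2 with a bond order of 1.66 and N3-N5 with a bond order of 1.58. In terms of charge, partner A has given up 0.07 e of charge at the transition state, and partner B has taken up 0.07 e of charge at the transition state. C6-C9 has covered 25% of the way to its product bond order at the transition state, and N3-C2 has covered 15% of the way to its product bond order. The two forming bonds have made 20% of their change in bond order on average. The blind forecast that the transition state would be early holds: this is an early transition state.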